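`C1CCC([C:4](/[CH:6]=[CH:9]\[CH:5]=[CH2:8])=[CH2:3])C1>>C1CCC([C:4]2=[CH:6][CH:9]=[CH:5][CH2:8][CH2:3]2)C1`

`c1ccc(O[C:4](/[CH:6]=[CH:9]\[CH:5]=[CH2:8])=[CH2:3])cc1>>c1ccc(O[C:4]2=[CH:6][CH:9]=[CH:5][CH2:8][CH2:3]2)cc1`

Read from left to right, both reactions drawn here are of one class: each is a 6 pi electrocyclic ring closure.

Same in both: an open chain of six carbons, C3, C4, C6, C9, C5, C8, with double bonds at C4-C3, C9-C6 and C8-C5, the one in the middle drawn cis. C3 and C8 are the methylene ends of this triene. The ring closes through a new sigma bond: C8-C3 forms. No bond breaks as drawn. Along the chain the double bonds shift: C4-C3, C9-C6 and C8-C5 each drop to a single bond, and C6-C4 and C5-C9 each rise to a double bond. Each product is a cyclohexadiene, a six-membered carbon ring with two double bonds. The one thing changed is the group on C4. In the cyclopentyl member C4 carries a saturated five-membered carbon ring through a carbon-carbon bond; in the phenoxy member C4 carries an oxygen, and that oxygen carries a phenyl ring. C4 is no end of the new bond; it sits directly next to C3, one of the two atoms that bond joins. The group stays on C4, so the cyclopentyl member gives the cyclopentyl-substituted ring and the phenoxy member the phenoxy-substituted ring, with C4 a double-bonded ring carbon.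

Gaps of 1.0 kcal/mol or less are left uncalled; one set of geometries, from B3LYP-D3(BJ)/def2-SVP, serves both levels; the zero of both barriers is the reactant at its lowest located minimum; every barrier below is an electronic energy in the gas phase.

At B3LYP-D3(BJ)/def2-SVP the barrier is 25.4 kcal/mol for the cyclopentyl member and 26.9 kcal/mol for the phenoxy member: the two lie 1.5 kcal/mol apart, and the cyclopentyl member has the lower barrier.

At ωB97M-V/def2-TZVP, the cyclopentyl member has a barrier of 28.9 kcal/mol and the phenoxy member one of 29.3 kcal/mol: 0.4 kcal/mol apart, and so too close to call.

Going from B3LYP-D3(BJ)/def2-SVP to ωB97M-V/def2-TZVP, the barrier of the cyclopentyl member moves by +3.5 kcal/mol, that of the phenoxy member by +2.4 kcal/mol: the gap (the phenoxy member's barrier less the cyclopentyl member's) goes from +1.5 kcal/mol to +0.4 kcal/mol and so moves by 1.1 kcal/mol.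

Taking the counted pairs of the class together, 108 pairs of 88 reactions, the same change of level moves a barrier by 2.4 kcal/mol in the median and a pair's gap by 0.7 kcal/mol, sizes without sign; eight of ten gaps move by 1.4 kcal/mol or less; the order that is called at B3LYP-D3(BJ)/def2-SVP, in 74 pairs, stands at ωB97M-V/def2-TZVP in 47, is turned round in none and is too close to call in 27; the count takes in this pair too.

Turning to a further pair of the class, take the gap at B3LYP-D3(BJ)/def2-SVP as the estimate of the gap at ωB97M-V/def2-TZVP, usually to within 1.4 kcal/mol; a single barrier is another matter: its median move, 2.4 kcal/mol, is at least twice the gap's, 0.7 kcal/mol; how true either level is lies outside these numbers.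

This pair's own move of the gap, 1.1 kcal/mol, lies within the 1.4 kcal/mol that covers eight cases of ten; and the order that is called at B3LYP-D3(BJ)/def2-SVP cannot be called at ωB97M-V/def2-TZVP.

How often such an estimate holds was counted on some computed cases of the class; for further cases it may hold less often.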